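I start with what the forecaster had in hand. It could see the structures, the bonds that change, the level and the medium. It could not see one number of the calculation. I put the same drawing in front of me: `C/[N+:2]([CH2-:7])=[CH:8]\[C:3](C)=O.c1cc(C[C:1]#[CH:9])co1>>C[N:2]1[CH2:7][C:1](Cc2ccoc2)=[CH:9][C@@H:8]1[C:3](C)=O`

The step drawn here, read from left to right, is a 1,3-dipolar cycloaddition of an azomethine ylide to an alkyne. Partner A is `[CH2-:7]/[N+:2](C)=[CH:8]/[C:3](C)=O`, which bears N2, C3, C7 and C8, and partner B is `[CH:9]#[C:1]Cc1ccoc1`, which bears C1 and C9.

Now I read the drawing atom by atom. In partner A, N2 carries a methyl group and is bonded to C7 and C8. N2 bears the formal positive charge. C7 is a methylene end with the formal negative charge. C8 carries one hydrogen and the acetyl group, whose carbonyl carbon is C3. In partner B, C9 is the terminal carbon of the triple bond. C1 is its inner carbon, and a methylene link joins C1 to the furan ring. The drawing tells me what must happen. C7 is joined to C1 and C8 is joined to C9, so a ring closes. Two bonds form: C7-C1 and C8-C9. C9-C1 is triple on the left and double on the right, and N2-C8 is double on the left and single on the right. The drawn product holds a five-membered ring with one nitrogen.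

Now the forecast. It thought the alkyne would count as unactivated, with only an alkyl chain and a distant furan on it. It thought the acetyl group on C8 would stabilize the ylide and make it less reactive. The forecaster concluded that both features would push the barrier up. Then it reasoned that the charge of partner A would sit mostly on C7. That should make C7 the more nucleophilic end. It expected the alkyl chain on C1 to push the accepting orbital toward C1. The forecaster argued that C7-C1 should be the shorter forming bond, and that C8-C9 should be the longer one. It expected a central transition state as well.

I turn to the calculation and begin with the geometry. The saddle point has a single imaginary frequency of 374i cm-1. I ask for the contact at the acetyl-bearing end. The optimised structure has C8-C9 at 2.47 Å at the transition state. The forecast of 2.45 Å for C8-C9 turned out 0.02 Å too short, which counts as a hit. Now the contact at the methylene end. There the same structure has C7-C1 at 2.29 Å. The forecast of 2.25 Å for C7-C1 turned out 0.04 Å too short, which counts as a hit. For scale, I set beside them C8-C9 at 1.51 Å at the product end of the path and C7-C1 at 1.51 Å.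

How far have the bonds come? The charges are IAO charges and the bond orders are of Wiberg's kind, in the IAO basis, at B3LYP-D3(BJ)/def2-SVP. I read C8-C9 with a bond order of 0.22 at the transition state and C7-C1 with a bond order of 0.28. The bonds already in the partners count too, and I note C9-C1 with a bond order of 2.58, C8-C3 with a bond order of 1.16 and C7-N2 with a bond order of 1.38. Now I put the new bonds on a scale. C8-C9 has made 21% of its change in bond order, and C7-C1 has made 27% of its change in bond order. On average the two forming bonds stand at 24% of their change in bond order. The blind forecast that the transition state would be central does not hold: this is an early transition state. Along the path the bonds change in one stage, and the saddle point has a synchronicity of 0.89 at the transition state.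

Energies come next, so I fix the convention. Here the level is PBE0-D3(BJ)/def2-TZVP//B3LYP-D3(BJ)/def2-SVP in the gas phase, energies are told in electronic energy and a barrier is measured from the separated molecules, save where something else is named. I take the orbitals before the costs. Partner A has the HOMO of partner A at -5.2 eV at B3LYP-D3(BJ)/def2-SVP and the LUMO of partner A at -1.5 eV at B3LYP-D3(BJ)/def2-SVP. Partner B has the HOMO of partner B at -6.4 eV at B3LYP-D3(BJ)/def2-SVP and the LUMO of partner B at 0.1 eV at B3LYP-D3(BJ)/def2-SVP. The gap from the HOMO of partner B to the LUMO of partner A at B3LYP-D3(BJ)/def2-SVP, 4.9 eV, is smaller than the gap from the HOMO of partner A to the LUMO of partner B at B3LYP-D3(BJ)/def2-SVP, 5.4 eV.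

Next I pay for the saddle point. Partner A carries an electronic distortion energy of partner A of 8.0 kcal/mol at B3LYP-D3(BJ)/def2-SVP in the gas phase. Partner B carries an electronic distortion energy of partner B of 9.4 kcal/mol at B3LYP-D3(BJ)/def2-SVP in the gas phase. Set against both stands an electronic interaction energy of -16.7 kcal/mol between the two distorted partners at the transition state at B3LYP-D3(BJ)/def2-SVP in the gas phase. The step as a whole comes with a -77.0 kcal/mol reaction energy at PBE0-D3(BJ)/def2-TZVP//B3LYP-D3(BJ)/def2-SVP in the gas phase, in electronic energy, between the separate, relaxed molecules of the two sides.

Now the height I came for. The climb comes out as a 7.5 kcal/mol barrier at PBE0-D3(BJ)/def2-TZVP//B3LYP-D3(BJ)/def2-SVP in the gas phase, in electronic energy, above the complex of the two partners. One more zero remains. From there the calculation gives a 1.8 kcal/mol barrier at PBE0-D3(BJ)/def2-TZVP//B3LYP-D3(BJ)/def2-SVP in the gas phase, in electronic energy, above the separated molecules. The blind forecast of 17.5 kcal/mol for the barrier in electronic energy above the separated molecules at PBE0-D3(BJ)/def2-TZVP//B3LYP-D3(BJ)/def2-SVP in the gas phase turned out 15.7 kcal/mol too high.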